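I start with the drawing: `O=[c:3]1[o:8][n:6][c:1](-[c:5]2ccc(-c3ccncc3)nc2)[o:9]1>>O=[C:3]=[O:8].c1cc(-c2cc[c:5]([N:6]=[C:1]=[O:9])cn2)ccn1`. The left side is one ring of five atoms: C1, O9, C3, O8 and N6. C3 sits between O8 and O9 and carries a doubly bonded oxygen outside the ring. C1 sits between O9 and N6 and carries the aryl group through C5. That aryl group is a pyridine ring with a second pyridine ring attached. N6 is doubly bonded to C1 and singly bonded to O8. On the right stand two molecules, `O=C=O` and `O=C=Nc1ccc(-c2ccncc2)nc1`.

The step drawn here, read from left to right, is a loss of carbon dioxide from a dioxazolone to an isocyanate (the Lossen type).

Now I count the bonds. N6 carries the aryl group on the right, so C5-N6 forms. C1 no longer carries it, so C5-C1 breaks. The ring opens at two places: N6-O8 breaks and C3-O9 breaks. That is one bond formed and three broken. C3 and O8 leave with the outer oxygen as carbon dioxide. C1 and O9 stay on N6 as the isocyanate group.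

I fix my terms. What follows is electronic energy at B3LYP-D3(BJ)/def2-SVP in the gas phase wherever nothing else is named, with each barrier counted from the minimum at the reactant end of the path. By bond order is meant the Wiberg bond order in the IAO basis.

Where does the transition state lie on this path? The transition state comes at 37% of the stretch of the path in which the bonds change, and judged by how far the bond changes have come, the transition state is central.

I look at the four changing bonds at that place: C5-N6, C5-C1, N6-O8 and C3-O9. At 37% of the stretch of the path in which the bonds change the electronic energy at B3LYP-D3(BJ)/def2-SVP in the gas phase is 42.2 kcal/mol above the minimum at the reactant end of the path, with C5-N6 at 2.15 Å (bond order 0.16), C5-C1 at 1.52 Å (0.85), N6-O8 at 1.92 Å (0.36), C3-O9 at 2.14 Å (0.19).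

How high is that climb? The calculation gives a barrier of 42.2 kcal/mol in electronic energy above the minimum at the reactant end of the path at B3LYP-D3(BJ)/def2-SVP in the gas phase, and beside it a barrier of 45.0 kcal/mol in electronic energy above the minimum at the reactant end of the path at ωB97M-V/def2-TZVP//B3LYP-D3(BJ)/def2-SVP in the gas phase.

Which has come further at the transition state, N6-O8 or C5-N6? At the transition state, N6-O8 is further along than C5-N6. And C3-O9 against C5-C1? At the transition state, C3-O9 is further along than C5-C1.

Do the bonds change together or one after the other? Along the path C5-N6 lags behind N6-O8, and along the path C5-C1 lags behind C3-O9. The path runs in one stage.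

Where do the bonds at C5 reach the middle of their change? C5-N6 reaches half of its change at 61% of the stretch of the path in which the bonds change, and C5-C1 reaches half of its change at 62% of that stretch.

Then I watch C5-N6 and C5-C1 again. At 100% of the stretch of the path in which the bonds change the electronic energy at B3LYP-D3(BJ)/def2-SVP in the gas phase is 16.9 kcal/mol below the minimum at the reactant end of the path, with C5-N6 at 1.44 Å (bond order 0.94), C5-C1 at 2.04 Å (0.08), N6-O8 at 2.73 Å (0.00), C3-O9 at 2.58 Å (0.01).

At 100% of that stretch the path is not yet at its end: the energy there lies 29.8 kcal/mol above the minimum at the product end of the path. The calculation closes with a -46.7 kcal/mol reaction energy in electronic energy between the minima at the two ends of the path at B3LYP-D3(BJ)/def2-SVP in the gas phase.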